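Look at `C1CC12[CH:4]=[CH:9][CH:5]=[CH:3]2.CC/[CH:2]=[N:8]/C>>CC[C@H:2]1[C@H:4]2C3(CC3)[C@H:3]([CH:5]=[CH:9]2)[N:8]1C` and start with the bonds: C4-C2 and C3-N8 have to be made, two new bonds between the two molecules. And what has to give way? C2-N8 drops to a single bond, C4-C9 drops to a single bond, C5-C3 drops to a single bond, and C9-C5 rises to a double bond. As drawn, from left to right, this step is a hetero-Diels-Alder reaction of a diene with a heterodienophile.

Now read the rest off the drawing. The ethyl group stays on C2 and the methyl group stays on N8. The carbon joined to both C3 and C4 carries the three-membered ring. In the product, C3 and C4 are linked by three bridges: that carbon, the pair C5 and C9, and the pair N8 and C2. At the saddle point the reacting atoms form a ring of six atoms, and this is the exo transition state. The saddle point and the minima on both sides were optimised at B3LYP-D3(BJ)/def2-SVP in the gas phase, and each other level here is a single point on those structures. So what do you want to know? How high is this saddle point at each level, and what does each level do to the number you start from?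

Unless something else is named, an energy here is an electronic energy at B3LYP-D3(BJ)/def2-SVP in the gas phase and a barrier is counted from the separated molecules. Keep that level as your starting point and take the others one at a time. Set against B3LYP-D3(BJ)/def2-SVP, B3LYP/6-31G(d)//B3LYP-D3(BJ)/def2-SVP raises the barrier, counted from the separated molecules, by 10.4 kcal/mol; both barriers are in electronic energy in the gas phase. Next in line, set against B3LYP-D3(BJ)/def2-SVP, M06-2X/6-311+G(d,p)//B3LYP-D3(BJ)/def2-SVP raises the barrier, counted from the separated molecules, by 2.8 kcal/mol; both barriers are in electronic energy in the gas phase. For the third level, set against B3LYP-D3(BJ)/def2-SVP, PBE0-D3(BJ)/def2-TZVP//B3LYP-D3(BJ)/def2-SVP moves the barrier, counted from the separated molecules, by 0.3 kcal/mol: the two values count as about the same; both barriers are in electronic energy in the gas phase. Two levels remain. With the fourth, set against B3LYP-D3(BJ)/def2-SVP, ωB97X-D/6-311+G(d,p)//B3LYP-D3(BJ)/def2-SVP raises the barrier, counted from the separated molecules, by 4.3 kcal/mol; both barriers are in electronic energy in the gas phase. With the fifth, set against B3LYP-D3(BJ)/def2-SVP, ωB97X-D/def2-SVP//B3LYP-D3(BJ)/def2-SVP raises the barrier, counted from the separated molecules, by 2.5 kcal/mol; both barriers are in electronic energy in the gas phase.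

You have the shifts, so what are the barriers themselves? The barrier in electronic energy above the separated molecules in the gas phase, always with the saddle point and the minima on both sides as optimised at B3LYP-D3(BJ)/def2-SVP, comes to 24.2 kcal/mol at B3LYP-D3(BJ)/def2-SVP, 34.6 kcal/mol at B3LYP/6-31G(d), 27.0 kcal/mol at M06-2X/6-311+G(d,p), 24.5 kcal/mol at PBE0-D3(BJ)/def2-TZVP, 28.5 kcal/mol at ωB97X-D/6-311+G(d,p) and 26.7 kcal/mol at ωB97X-D/def2-SVP.

Now the reaction energies, taken in the same order of levels. Your starting point is a reaction energy that comes to -11.2 kcal/mol in electronic energy between the separate, relaxed molecules of the two sides at B3LYP-D3(BJ)/def2-SVP in the gas phase. Next come a reaction energy that comes to 0.5 kcal/mol in electronic energy between the separate, relaxed molecules of the two sides at B3LYP/6-31G(d)//B3LYP-D3(BJ)/def2-SVP in the gas phase and a reaction energy that comes to -12.3 kcal/mol in electronic energy between the separate, relaxed molecules of the two sides at M06-2X/6-311+G(d,p)//B3LYP-D3(BJ)/def2-SVP in the gas phase. Then you meet a reaction energy that comes to -14.4 kcal/mol in electronic energy between the separate, relaxed molecules of the two sides at PBE0-D3(BJ)/def2-TZVP//B3LYP-D3(BJ)/def2-SVP in the gas phase and a reaction energy that comes to -13.8 kcal/mol in electronic energy between the separate, relaxed molecules of the two sides at ωB97X-D/6-311+G(d,p)//B3LYP-D3(BJ)/def2-SVP in the gas phase. The final entry is a reaction energy that comes to -18.7 kcal/mol in electronic energy between the separate, relaxed molecules of the two sides at ωB97X-D/def2-SVP//B3LYP-D3(BJ)/def2-SVP in the gas phase.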